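`C[C:3](C)=[S+:2][O-:4].c1cncc([C:1]#[CH:6])c1`

Two methyl groups sit on C3 of `C[C:3](C)=[S+:2][O-:4]`, and this carbon carries no hydrogen. C3 is double-bonded to S2, which bears a positive formal charge. S2 is in turn bonded to O4, which bears a negative formal charge and has no further substituent. In `c1cncc([C:1]#[CH:6])c1` a pyridine ring sits on C1, attached through a ring carbon, with one further ring carbon between that point of attachment and the ring nitrogen. The ring nitrogen lies three bonds from C1. C6, the other end of the triple bond, bears one hydrogen, so the alkyne is terminal and its two carbons differ: one carries the ring, the other the hydrogen. The whole step is drawn as `C[C:3](C)=[S+:2][O-:4].c1cncc([C:1]#[CH:6])c1>>C[C:3]1(C)[S:2][O:4][C:1](c2cccnc2)=[CH:6]1`. The step drawn here, read from left to right, is a 1,3-dipolar cycloaddition of a sulfine (a thiocarbonyl oxide) to an alkyne. Two bonds form: C3-C6 joins the carbon with the two methyl groups to the terminal alkyne carbon, and O4-C1 joins the oxygen to the alkyne carbon that carries the pyridine ring. C3-S2 drops to a single bond, and C6-C1 passes from a triple to a double bond. The formal charges on S2 and O4 are gone in the product, which is drawn as a neutral molecule. New in `C[C:3]1(C)[CH:6]=[C:1](c2cccnc2)[O:4][S:2]1` is a five-membered ring running through C3, S2, O4, C1 and C6, in which C3 keeps both methyl groups, C1 bears the pyridine ring and O4, and C6 keeps its hydrogen. On geometries from B3LYP-D3(BJ)/def2-SVP throughout: electronic energies in the gas phase, with barriers from the separated molecules. At B3LYP/def2-SVP this step's barrier is 20.4 kcal/mol, at B3LYP-D3(BJ)/def2-SVP 12.2 kcal/mol: a move by -8.2 kcal/mol. Of its class 511 steps are computed alike: for them that move has a median of -8.9 kcal/mol, and eight of ten lie between -10.6 kcal/mol and -6.8 kcal/mol: this step lies inside that span. In eight of ten or more of these steps the class's median, added to the barrier at B3LYP/def2-SVP, gave the barrier at B3LYP-D3(BJ)/def2-SVP to within 2.1 kcal/mol: on a next step of the class computed alike allow for that much. Held against this step: the sum, 11.5 kcal/mol, lies 0.7 kcal/mol from the barrier at B3LYP-D3(BJ)/def2-SVP, 12.2 kcal/mol: inside the allowance. The def2-SVP basis is too small for the bonds of oxidised sulfur. On the same geometries the more reliable ωB97M-V/def2-TZVP gives this step a barrier of 22.8 kcal/mol.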